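Take a look at the step as drawn, everyone: `N#Cc1cccc(C[S:9][O:1][CH2:6][C:5]#[CH:3])c1>>N#Cc1cccc(C[S@@:9]([CH:3]=[C:5]=[CH2:6])=[O:1])c1`. As drawn, from left to right, this step is a [2,3]-sigmatropic rearrangement of a propargylic sulfenate to an allenyl sulfoxide. Which bonds have to be made and broken? C3-S9 forms and C6-O1 breaks.

What do you start from? The left-hand molecule is a sulfenate: S9 holds two single bonds, one to O1 and one to a benzylic methylene carbon, and the benzene ring of that group carries a cyano group meta to the methylene. O1 is bonded to C6, a methylene carbon. C6 stands on the alkyne unit C5 and C3, and C3 is the terminal alkyne carbon with its one hydrogen.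

What do you end with? The right-hand molecule is a sulfoxide: S9 holds O1, the benzylic methylene carbon and C3, and it is drawn with a defined configuration. Look at its three-carbon chain, an allene: C3 carries S9 and one hydrogen, C5 is the central carbon with no hydrogen, and C6 is a terminal methylene. And the bonds within those chains? C5-C6 rises to a double bond, C3-C5 drops to a double bond, and O1-S9 rises to a double bond.

Each reaction energy is taken between the reactant and the product, each at its lowest located minimum; only the level of the energy changes: the geometries are those of B3LYP-D3(BJ)/def2-SVP; all energies are electronic energies in the gas phase. This step's reaction energy is 2.4 kcal/mol at B3LYP-D3(BJ)/def2-SVP and -4.4 kcal/mol at ωB97M-V/def2-TZVP: the reaction energy shifts by -6.8 kcal/mol; so the reaction energy changes sign with the level. In this class, with 89 steps counted, the shift has a median of -7.8 kcal/mol, eight of ten from -9.2 kcal/mol to -6.7 kcal/mol; this step, one of those counted, lies inside that span. On a further step of the class, its reaction energy at B3LYP-D3(BJ)/def2-SVP less 7.8 kcal/mol stands for the one at ωB97M-V/def2-TZVP, give or take 1.4 kcal/mol, that span's farthest reach from its median; it is the shift's spread that the margin measures: how near either level comes to the true value is another matter. Applied to this step, the rule turns 2.4 kcal/mol into -5.4 kcal/mol (less 7.8 kcal/mol), where ωB97M-V/def2-TZVP gives -4.4 kcal/mol; the difference, 1.0 kcal/mol, is inside the margin.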